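Start at the reactant, every bond still in place: `C1[CH2:6][CH:4]1[C:1]#[CH:3]`, a three-membered carbon ring carrying an ethynyl group. C4 is the ring carbon that holds the alkyne carbon C1, and it also holds one hydrogen, H4. C6 is a neighbouring methylene carbon of the ring. The far end of the alkyne is C3.

The product is drawn as `C([CH3:6])[C-:4]=[C:1]=[CH+:3]`. The ring is gone. The former H4 now sits on C6, which has turned into a methyl group at the end of an open chain, and C4 has no hydrogen left. Reading one drawing against the other gives three events. C4-H4 breaks. C6-H4 forms. C4-C6 breaks, and that opens the ring. The three atoms C4, H4 and C6 make up a three-membered ring of reacting atoms at the transition state. On the side chain, the drawing turns the triple bond C3-C1 into a double bond, and the single bond C1-C4 rises to a double bond.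

That leaves plain questions for someone who wants to know what this rearrangement costs. How high is the barrier? Where on the path does the transition state lie? Do the hydrogen shift and the ring opening come in separate stages or as one event? And where does the energy stand at the product end?

Two conventions come in here. On the energies, the level is B3LYP-D3(BJ)/def2-SVP in the gas phase and the energies are given in electronic energy, unless something else is named; a barrier is counted from the minimum at the reactant end of the path. On the bonds, by bond order is meant the Wiberg bond order in the IAO basis, by charge the IAO charge.

Now walk along the path and stop on the way up, with an eye on where H4 stands between its two carbons and on how long the ring bond has become: at 27% of the stretch of the path in which the bonds change the electronic energy at B3LYP-D3(BJ)/def2-SVP in the gas phase is 60.2 kcal/mol above the minimum at the reactant end of the path, with C6-H4 at 1.45 Å (bond order 0.24), C4-H4 at 1.21 Å (0.67), C4-C6 at 1.83 Å (0.66).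

Next comes the top. As for its position, the transition state comes at 41% of the stretch of the path in which the bonds change. Seen from the bonds themselves, judged by how far the bond changes have come, the transition state is central. For the new bond to hydrogen and the opening ring bond, C6-H4 and C4-C6 are about equally far along at the transition state. On the question of stages, along the path the bonds change in one stage.

For the height of the top, the calculation gives a barrier of 66.7 kcal/mol in electronic energy above the minimum at the reactant end of the path at B3LYP-D3(BJ)/def2-SVP in the gas phase. A second functional on the same geometries gives a barrier of 66.6 kcal/mol in electronic energy above the minimum at the reactant end of the path at ωB97M-V/def2-TZVP//B3LYP-D3(BJ)/def2-SVP in the gas phase.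

What remains is the far end of the stretch. The things to look at there are the distance between H4 and its old partner C4, the gap between the two former ring neighbours, and the energy of the open chain: at 100% of the stretch of the path in which the bonds change the electronic energy at B3LYP-D3(BJ)/def2-SVP in the gas phase is 56.7 kcal/mol above the minimum at the reactant end of the path, with C6-H4 at 1.10 Å (bond order 0.94), C4-H4 at 2.23 Å (0.02), C4-C6 at 2.27 Å (0.11).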